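Student: When someone quotes "the barrier" of this step, which number is that?

Tutor: Begin with the drawing. Here is the step: `C(=O)(N1C[C@@H]2[N:1](CC1(C)C)CCC2)c1cn(c2c1cccc2OC)CC1CCCCC1.[CH3:2][Br:6]>>COc1cccc2c(C(=O)N3C[C@H]4CCC[N@@+:1]4([CH3:2])CC3(C)C)cn(CC3CCCCC3)c12.[Br-:6]`. N1 is bonded to three carbons and bears no hydrogen: a ring methine carbon and two ring methylene groups. One of those methylene groups stands next to a carbon that carries two methyl groups. C2 bears three hydrogens and Br6. Across the arrow, N1-C2 forms and C2-Br6 breaks, and the product side shows a positive charge on N1 beside a bromide anion.

The step is a halide displacement at carbon by a tertiary amine.

So how high is the saddle point? Is that height one number or several? Which kind of energy is being quoted, and from where is it counted?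

To fix terms, barriers start from the separate molecules, as gas-phase electronic energy, where nothing else is named. The origin of the energies and structures is OrbMol v2, a neural network potential. The calculation gives the step a 19.9 kcal/mol barrier above the isolated molecules, in electronic energy. The path was followed from a single initial conformer.

Now the kind of energy. In the treatment of low modes after Grimme, each vibration's entropy lies between that of a harmonic oscillator and that of a free rotor, the softer the vibration the closer to the rotor, while zero-point energy and enthalpy stay harmonic. The barrier from the separate molecules grows by 13.3 kcal/mol when free energy (low modes treated after Grimme, at 298 K and 1 atm) takes the place of electronic energy. The same saddle point then shows a 33.2 kcal/mol barrier above the separate molecules, in free energy.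

Where does the count begin for two partners: at the separate molecules, or at the two held in contact? The other choice gives a 23.2 kcal/mol barrier above the partners' complex, in electronic energy. From the complex of both partners the electronic barrier is 3.3 kcal/mol higher than from the separate molecules. Back in free energy, the same choice gives a 26.4 kcal/mol barrier above the partners' complex, in free energy. The potential imitates ωB97M-V with def2-TZVPD.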